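Student: What happens to the bonds when this four-membered ring opens, and how high does the path go?

Tutor: Let us take it slowly, beginning with the drawing: `CC(=O)[N:9]1[CH:2]=[C:3](C(F)(F)F)[CH2:6]1>>CC(=O)/[N:9]=[CH:2]/[C:3](C(F)(F)F)=[CH2:6]`. The bond that has to break is N9-C6, one of the ring's own bonds. On the right-hand side no pair of atoms is newly joined, so what has to be made is a new arrangement of double bonds along the atoms that stay connected. On the left, N9 is joined to C2 by a single bond, C2 and C3 share the double bond, and C3 is joined to C6 by a single bond. On the right, N9-C2 rises to a double bond, C3-C6 rises to a double bond, and C2-C3 drops to a single bond.

Now the substituents. The ring of the reactant has four atoms. N9 carries the acetyl group, C3 carries the trifluoromethyl group, C2 bears one hydrogen and C6 bears two. Both groups stay on the same atoms on the right-hand side, where the open chain runs from the acetyl group through N9, C2 and C3 to the methylene end at C6.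

As drawn, from left to right, this step is a ring opening of N-acyl-2-azetines to N-acyl-1-azadienes.

That much anyone can read from the drawing. For the rest we need the calculation, and two conventions come with it.

The setting, unless another is named: electronic energy, B3LYP-D3(BJ)/def2-SVP, the gas phase, with a barrier measured from the minimum at the reactant end of the path. By bond order is meant the Wiberg bond order in the IAO basis.

We can now walk along the path from the reactant end, with the ring bond in view. Where does the transition state lie? The transition state lies at 55% of the stretch of the path in which the bonds change.

Keep your eye on N9-C6 there. 55% of the way along the stretch of the path in which the bonds change, the electronic energy at B3LYP-D3(BJ)/def2-SVP in the gas phase lies 36.1 kcal/mol above the minimum at the reactant end of the path; N9-C6 measures 2.06 Å (bond order 0.55).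

How far has the breaking bond N9-C6 come in terms of its bond order? Early or late is judged here by the bond order: the breaking bond has come 47% of its way at the transition state (early under 40%, late over 60%), which makes it central; the place on the way, in per cent of the stretch, is a second measure.

And how high is the barrier you asked about? The calculation arrives at a barrier that comes to 36.1 kcal/mol in electronic energy above the minimum at the reactant end of the path at B3LYP-D3(BJ)/def2-SVP in the gas phase, and beside it stands a barrier that comes to 37.2 kcal/mol in electronic energy above the minimum at the reactant end of the path at ωB97M-V/def2-TZVP//B3LYP-D3(BJ)/def2-SVP in the gas phase.

The path has a single stage.

At which place on the path does N9-C6 reach the middle of its change? N9-C6 reaches half of its change at 57% of the stretch of the path in which the bonds change.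

Now come back to N9-C6 once more.

96% of the way along the stretch of the path in which the bonds change, the electronic energy at B3LYP-D3(BJ)/def2-SVP in the gas phase lies 19.7 kcal/mol above the minimum at the reactant end of the path; N9-C6 measures 2.36 Å (bond order 0.15).

From the point at 96% of that stretch the energy has 28.5 kcal/mol yet to fall to the minimum at the product end of the path. For the whole step the calculation finds a reaction energy that comes to -8.8 kcal/mol in electronic energy between the minima at the two ends of the path at B3LYP-D3(BJ)/def2-SVP in the gas phase.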